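The forecaster has the two sides of the step as drawn, the bonds that change, the level, the medium and the question. It has no length and no energy from the calculation, and we keep it that way for the moment. We put the step on the board: `O=C1c2[c:5](N(S(=O)(N1Cc1ccc(cc1)Cl)=O)Cc1ccccc1)[cH:8][cH:6]cc2.[C:4](F)(F)F>>C(N1S(=O)(N(Cc2ccc(cc2)Cl)C(=O)C2=CC=[CH:6][C@@H:8]([C:5]12)[C:4](F)(F)F)=O)c1ccccc1`.

The drawing shows an attack of a small carbon radical on a carbon of a six-membered aromatic ring.

The drawing gives us this much. C8-C4 forms, C8 keeps its hydrogen, and in the product C5 is the carbon drawn with the unpaired electron. C8-C5 and C6-C8 each drop to a single bond.

Now we follow the forecaster's thinking. The forecaster pictured the trifluoromethyl radical as reactive and strongly electrophilic. It reasoned that such a radical should add to the ring with a small electronic barrier. The forecaster judged the ring somewhat deactivated, with electron density drawn off by the carbonyl group and the nitrogen lone pair tied up by the sulfonyl group. It reasoned that attack at C8 should be favourable all the same, with the unpaired electron landing on C5 beside the nitrogen. A strong new sigma bond was expected to pay for the disturbed ring, so the forecaster expected a clearly exothermic step and an early transition state. The forecaster argued that bringing two separate species together should cost considerable translational and rotational entropy. It concluded that the free energy barrier should be almost entirely entropic in origin. The forming C8-C4 bond was expected to stay long at such an early transition state.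

We can turn to the energies, and for these, gas-phase free energy (Grimme's treatment of low modes, 298 K, 1 atm) is meant, measured from the separate molecules. The origin of both energies and geometries is OrbMol v2, a neural network potential.

For the addition at C8 the computation yields a barrier that comes to 15.4 kcal/mol. The blind guess of 13.0 kcal/mol for the barrier lies 2.4 kcal/mol under the calculated value. The balance of the step is a reaction energy that comes to -10.4 kcal/mol between the separated, relaxed molecules of both sides. The path began from one initial conformer.

Let us go to the geometry, and take the ring around C8. Here we read a C8-C5 distance of 1.39 Å in the path's first minimum, and beside it a C6-C8 distance of 1.38 Å at the start of the path. Next on the board we write a C8-C5 distance of 1.41 Å in the transition structure, along with C6-C8 of length 1.41 Å in the transition state. The third pair on the board is a C8-C5 distance of 1.50 Å at the path's end and a C6-C8 distance of 1.50 Å at the path's product end. The same picture has C8-C4 at 1.54 Å in the path's last minimum.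

That leaves the bond we care about most. The calculation puts it at a C8-C4 distance of 2.18 Å at the saddle. The forecast of 2.33 Å for C8-C4 is 0.15 Å longer than the calculated value. The potential imitates ωB97M-V/def2-TZVPD. To match DFT on like steps, the energy of the separated reactants was raised by four tenths of a kcal/mol.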